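Student: What happens, bond by bond, when this six-membered ring with its ester group meets this alkyne?

Tutor: Let us begin at the reactant end, with the reaction as drawn: `COC(=O)[c:5]1[n:4][n:11][cH:6][n:10][n:1]1.CC(C)(C)[C:3]#[CH:8]>>COC(=O)[C@:5]12[N:4]=[N:11][C@H:6]([N:10]=[N:1]1)[CH:8]=[C:3]2C(C)(C)C`.

As drawn, from left to right, this step is a Diels-Alder reaction of an azine with an alkyne.

On the left stands `COC(=O)[c:5]1[n:4][n:11][cH:6][n:10][n:1]1`. Its ring holds four nitrogen atoms, N1, N4, N10 and N11, and two carbon atoms, C5 and C6. C5 carries the ester group, and C6 carries a hydrogen. N1 and N4 are the neighbours of C5, and N10 and N11 are the neighbours of C6. N1 is bonded to N10, and N4 is bonded to N11. Its partner is `[CH:8]#[C:3]C(C)(C)C`, with the triple bond C3-C8. C3 carries the tert-butyl group, and C8 carries a hydrogen.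

Now read the right-hand side, `COC(=O)[C@:5]12[N:1]=[N:10][C@H:6]([CH:8]=[C:3]1C(C)(C)C)[N:11]=[N:4]2`. Two bonds form, C5-C3 and C6-C8, and they tie C5 and C6 to the two ends of the former alkyne. C3-C8 drops to a double bond. In the drawn product, C5-N1, C5-N4, N10-C6 and N11-C6 each drop to a single bond, and N1-N10 and N4-N11 each rise to a double bond. C5 and C6 are now joined by three bridges: N1 and N10, N4 and N11, C3 and C8. The ester group and the tert-butyl group stay as drawn on both sides.

Two conventions come in here. What follows is electronic energy at B3LYP-D3(BJ)/def2-SVP in the gas phase, with each barrier counted from the complex of the two partners, wherever nothing else is named. Bond orders are Wiberg bond orders in the IAO basis.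

The drawing leaves the path itself open. Where does the transition state lie? The transition state lies at 34% of the stretch of the path in which the bonds change. Look there at C5-C3 and C6-C8: at 34% of the stretch of the path in which the bonds change, the electronic energy at B3LYP-D3(BJ)/def2-SVP in the gas phase is 22.4 kcal/mol above the complex of the two partners, with C5-C3 at 2.63 Å (bond order 0.19), C6-C8 at 1.97 Å (0.43). The calculation finds a 22.4 kcal/mol barrier above the complex of the two partners, in electronic energy at B3LYP-D3(BJ)/def2-SVP in the gas phase. Beside it stands a 26.2 kcal/mol barrier above the complex of the two partners, in electronic energy at ωB97M-V/def2-TZVP//B3LYP-D3(BJ)/def2-SVP in the gas phase.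

Is that transition state early or late? Early or late is judged here by the bond orders: on average the two forming bonds have come 30% of their way at the transition state (early under 40%, late over 60%), which makes it early; the place on the way, in per cent of the stretch, is a second measure.

And do C5-C3 and C6-C8 change together or one after the other? Along the path C6-C8 changes before C5-C3. Along the path the bonds change in one stage.

At which point is each of the two half changed? C6-C8 is half changed at 39% of the stretch of the path in which the bonds change, and C5-C3 is half changed at 62% of that stretch.

Now return to C5-C3 and C6-C8: at 97% of the stretch of the path in which the bonds change, the electronic energy at B3LYP-D3(BJ)/def2-SVP in the gas phase is 18.4 kcal/mol below the complex of the two partners, with C5-C3 at 1.68 Å (bond order 0.91), C6-C8 at 1.51 Å (1.00). The path goes on beyond the point at 97% of that stretch: the energy there is still 11.8 kcal/mol above the minimum at the product end of the path. Overall there is a -30.2 kcal/mol reaction energy between the minima at the two ends of the path, in electronic energy at B3LYP-D3(BJ)/def2-SVP in the gas phase.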